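`CC(C)C(C)(C)[C:1]#[CH:5].C[S:9][OH:6]>>CC(C)C(C)(C)/[CH:1]=[CH:5]/[S@@:9](C)=[O:6]`

`CCC(=O)C(C)(C)[C:1]#[CH:5].C[S:9][OH:6]>>CCC(=O)C(C)(C)/[CH:1]=[CH:5]/[S@:9](C)=[O:6]`

The two reactions drawn here belong to one class: read from left to right, each is a syn addition of a sulfenic acid to an alkyne over five centres, giving the vinyl sulfoxide.

The single change between the two structures is one group: the isopropyl member carries an isopropyl group at the position where the propanoyl member carries a propanoyl group, a ketone carbonyl carbon bearing an ethyl group. Each alkyne is terminal: C5 bears a hydrogen, and C1 is bonded to a quaternary carbon that holds two methyl groups and the varied group. The varied group stands on no atom that gains or loses a bond; the quaternary carbon lies between it and C1. The partner in both members is the same sulfenic acid, in which S9 bears a methyl group and O6, and O6 bears H6. In both members, C1-H6 forms, C5-S9 forms and O6-H6 breaks. C1-C5, a triple bond in the alkyne, is drawn as a double bond in the product, and the sulfur-oxygen bond, single in the acid, is drawn double. Each product is a vinyl sulfoxide: C5 carries the sulfur with its methyl group and oxygen, C1 carries the quaternary carbon, and these two substituents stand trans across C1-C5. The varied group appears intact in each product.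

The kind of energy and the level stay the same throughout: electronic energy, at B3LYP-D3(BJ)/def2-SVP; no structure is optimised anew in the solvent model: the geometries are the gas-phase ones; a barrier means, for both members, the height above the separated molecules; which barrier is the lower is said only for gaps over 1.0 kcal/mol.

In the gas phase one finds a barrier of 10.0 kcal/mol for the isopropyl member and of 8.6 kcal/mol for the propanoyl member: the two lie 1.4 kcal/mol apart, and the propanoyl member has the lower barrier.

The isopropyl member's barrier stands at 12.8 kcal/mol and the propanoyl member's at 11.2 kcal/mol in a conductor-like polarizable continuum model of acetonitrile; the gap is 1.6 kcal/mol, and the lower barrier is the propanoyl member's.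

Going from the gas phase to the conductor-like model of acetonitrile, the barrier of the isopropyl member moves by +2.8 kcal/mol, that of the propanoyl member by +2.6 kcal/mol; the propanoyl member's barrier less the isopropyl member's makes a gap of -1.4 kcal/mol before the change and of -1.6 kcal/mol after, a move of 0.2 kcal/mol.

Over 212 counted pairs, made of 169 reactions of this class, by size, the median move is 2.8 kcal/mol for a barrier and 0.3 kcal/mol for a gap, and eight gaps of ten move by 0.8 kcal/mol or less; 99 of the pairs have a gap that is called in the gas phase: in the conductor-like model of acetonitrile the order is kept in 84 of these, turned round in none and too close to call in 15; the count takes in this pair too.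

When a further pair of the class is taken up, carry the gap over from the gas phase to the conductor-like model of acetonitrile unchanged and allow 0.8 kcal/mol, which covers eight cases of ten; the barriers themselves move at least twice as far: 2.8 kcal/mol in the median against 0.3 kcal/mol; these numbers leave aside how near the continuum model comes to the truth.

This pair's gap moves by 0.2 kcal/mol, within the allowance of 0.8 kcal/mol; the pair's order holds: the propanoyl member has the lower barrier in the gas phase and in the conductor-like model of acetonitrile.

How often such an estimate holds was counted on some computed cases of the class; for further cases it may hold less often.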